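`C[C:8]1=[C:1](N)[C:4](=O)C[O:6]1`

Notes to self, bond bookkeeping up front: C4-O6 forms, C4-C1 breaks, C8-O6 breaks. The whole step is `C[C:8]1=[C:1](N)[C:4](=O)C[O:6]1>>O=[C:4]1C[O:6]1.C[C:8]#[C:1]N`.

Reading the reactant `C[C:8]1=[C:1](N)[C:4](=O)C[O:6]1`: a five-membered ring in which O6 is bonded to C8 and to a methylene carbon, that methylene is bonded to the carbonyl carbon C4, C4 is bonded to C1, and C1 and C8 share the double bond. C1 carries the amino group, C8 carries the methyl group. Cutting the two bonds named above takes the two-carbon unit of C1 and C8 out of the ring, with both substituents still attached. It leaves as `C[C:8]#[C:1]N`, where C8-C1 is drawn as a triple bond. What remains is O6, the methylene and C4. The new bond joins C4 to O6, so a three-membered ring closes, with the carbonyl oxygen still on C4: `O=[C:4]1C[O:6]1`.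

At the saddle point the reacting atoms C1, C4, O6 and C8 form a ring of four atoms. The methylene carbon is a spectator in this count.

Questions to carry forward. How high is the climb for a step that trades a five-membered ring for a three-membered one plus an alkyne? How much does that number move when the same stationary points get re-evaluated at the other two levels? And where does the product pair sit relative to the reactant?

Convention, so I do not mix things up when I reread this: barriers are counted from the minimum at the reactant end of the path; unless something else is named they are given in electronic energy, in the gas phase, at B3LYP-D3(BJ)/def2-SVP.

For the climb itself, with the saddle point and the minima on both sides kept as optimised at B3LYP-D3(BJ)/def2-SVP, the barrier in electronic energy above the minimum at the reactant end of the path in the gas phase comes to 103.9 kcal/mol at B3LYP-D3(BJ)/def2-SVP, 104.5 kcal/mol at M06-2X/def2-TZVP and 104.8 kcal/mol at ωB97M-V/def2-TZVP.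

Now the shifts, one level after the other. Against the geometry's own level, going from B3LYP-D3(BJ)/def2-SVP to M06-2X/def2-TZVP//B3LYP-D3(BJ)/def2-SVP, in electronic energy in the gas phase, moves the barrier, counted from the minimum at the reactant end of the path, by 0.6 kcal/mol, which counts as about the same. Next in line, going from B3LYP-D3(BJ)/def2-SVP to ωB97M-V/def2-TZVP//B3LYP-D3(BJ)/def2-SVP, in electronic energy in the gas phase, moves the barrier, counted from the minimum at the reactant end of the path, by 1.0 kcal/mol, which counts as about the same.

On to the product side, same order of levels. The optimisation level yields a reaction energy of 68.5 kcal/mol in electronic energy between the minima at the two ends of the path at B3LYP-D3(BJ)/def2-SVP in the gas phase. The next single points come out with a reaction energy of 62.8 kcal/mol in electronic energy between the minima at the two ends of the path at M06-2X/def2-TZVP//B3LYP-D3(BJ)/def2-SVP in the gas phase. The remaining single points return a reaction energy of 65.8 kcal/mol in electronic energy between the minima at the two ends of the path at ωB97M-V/def2-TZVP//B3LYP-D3(BJ)/def2-SVP in the gas phase.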